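Student: How high is the barrier of this cycloaddition, and how does the number depend on the level at which it is evaluated?

Tutor: Let us begin with the two molecules as they are drawn. The diene is `Br[C:5]([CH:4]=[CH2:8])=[CH2:3]`. Its four reacting carbons run C8, C4, C5, C3, with methylene groups at both ends, C8 and C3. The bromine sits on C5, an inner carbon, next to the C3 end. The other partner is `COC(=O)[C:6](Cl)=[CH2:2]`. Its double bond joins C2, a plain methylene carbon, to C6, and C6 carries both the chlorine and the methyl ester group.

Now the product, `COC(=O)[C@:6]1(Cl)[CH2:3][C:5](Br)=[CH:4][CH2:8][CH2:2]1`. Two new bonds appear in it: C8-C2 forms and C3-C6 forms. The bond C8-C4 drops to a single bond, and likewise C5-C3 drops to a single bond and C2-C6 drops to a single bond. In the middle of the old diene, C4-C5 rises to a double bond. The outcome is a cyclohexene ring in which C6, bearing chlorine and ester, stands next to C3, and the bromine remains on the ring's double bond.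

At the saddle point the reacting atoms form a ring of six atoms, the diene is s-cis, and the approach is the exo one. This geometry, and those of the minima on both sides, were optimised at B3LYP-D3(BJ)/def2-SVP; each other level is a single point on those structures.

What is open, then? How high does the saddle point lie above the two separated molecules at the geometry's own level? What do the other levels give for the same climb? And by how much does each of them differ from the first?

A convention before any energy: energies are given in electronic energy at B3LYP-D3(BJ)/def2-SVP in the gas phase, unless something else is named, and a barrier is counted from the separated molecules.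

For the heights, on the geometries optimised at B3LYP-D3(BJ)/def2-SVP, the saddle point's and those of the minima on both sides, the barrier in electronic energy above the separated molecules in the gas phase comes to 11.0 kcal/mol at B3LYP-D3(BJ)/def2-SVP, 14.9 kcal/mol at B3LYP-D3(BJ)/def2-TZVP, 17.5 kcal/mol at M06-2X/def2-TZVP, 12.3 kcal/mol at PBE0-D3(BJ)/def2-TZVP, 18.2 kcal/mol at ωB97M-V/def2-TZVP and 15.9 kcal/mol at ωB97X-D/def2-SVP.

Next come the reaction energies, for two of the levels. At the geometry's own level the calculation finds a reaction energy in electronic energy between the separate, relaxed molecules of the two sides at B3LYP-D3(BJ)/def2-SVP in the gas phase that comes to -50.0 kcal/mol. With the triple-zeta basis set and the same functional there is a reaction energy in electronic energy between the separate, relaxed molecules of the two sides at B3LYP-D3(BJ)/def2-TZVP//B3LYP-D3(BJ)/def2-SVP in the gas phase that comes to -41.7 kcal/mol.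

Last, the differences against the geometry's own level, in the same order of levels. To start, in electronic energy in the gas phase, the change from B3LYP-D3(BJ)/def2-SVP to B3LYP-D3(BJ)/def2-TZVP//B3LYP-D3(BJ)/def2-SVP raises the barrier, counted from the separated molecules, by 3.9 kcal/mol. Then, in electronic energy in the gas phase, the change from B3LYP-D3(BJ)/def2-SVP to M06-2X/def2-TZVP//B3LYP-D3(BJ)/def2-SVP raises the barrier, counted from the separated molecules, by 6.4 kcal/mol. For the third level, in electronic energy in the gas phase, the change from B3LYP-D3(BJ)/def2-SVP to PBE0-D3(BJ)/def2-TZVP//B3LYP-D3(BJ)/def2-SVP raises the barrier, counted from the separated molecules, by 1.2 kcal/mol. After that, in electronic energy in the gas phase, the change from B3LYP-D3(BJ)/def2-SVP to ωB97M-V/def2-TZVP//B3LYP-D3(BJ)/def2-SVP raises the barrier, counted from the separated molecules, by 7.2 kcal/mol. And finally, in electronic energy in the gas phase, the change from B3LYP-D3(BJ)/def2-SVP to ωB97X-D/def2-SVP//B3LYP-D3(BJ)/def2-SVP raises the barrier, counted from the separated molecules, by 4.9 kcal/mol.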